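Let us read the two partners off the board, starting with the one that carries the change. Here is `[CH:3]#[N+:5][CH2-:9]`, with C3 at one end, N5 in the middle and the methylene carbon C9 at the other end. Beside it we write `COC(=O)O[CH:6]=[C:7](C)C`, where C6 carries the oxygen of the carbonate group and C7 carries two methyl groups. In the hydrogen member, C3 bears a hydrogen. In the methyl member we write `C[C:3]#[N+:5][CH2-:9]` in its place, with a methyl group on that same carbon. The alkene partner stays exactly as it was.

Now we draw the step for the hydrogen member: `[CH:3]#[N+:5][CH2-:9].COC(=O)O[CH:6]=[C:7](C)C>>COC(=O)O[C@@H:6]1[CH:3]=[N:5][CH2:9][C:7]1(C)C`. C3-C6 forms, C9-C7 forms, C3-N5 drops from a triple to a double bond, and C6-C7 drops to a single bond. The product has a five-membered ring. The varied group therefore sits directly on an atom that gains a bond, while C9, the other new bonding site of that partner, lies beyond N5.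

This leaves us with some open questions. How high is the barrier in each member? What happens at the carbon we changed, and what happens at the methylene end? Where does the step finish?

Energies are given in electronic energy at ωB97M-V/def2-TZVP//B3LYP-D3(BJ)/def2-SVP in the gas phase and a barrier is counted from the separated molecules, unless something else is named. In the calculation, from the hydrogen member to the methyl member the barrier in electronic energy above the separated molecules at ωB97M-V/def2-TZVP//B3LYP-D3(BJ)/def2-SVP in the gas phase goes down by 2.4 kcal/mol, from 11.5 kcal/mol to 9.1 kcal/mol.

Now we turn to the two transition states. Bond orders are Wiberg bond orders in the IAO basis, at B3LYP-D3(BJ)/def2-SVP. We begin at the carbon that carries the change, with C3-C6. The two members are about the same in the C3-C6 distance, the mean share of their change in bond order that the two forming bonds have made and the synchronicity, all at the transition state. Then comes the other new bond, at the methylene end: C9-C7 at the transition state of the hydrogen member, 2.44 Å, is shorter than that bond at the transition state of the methyl member, 2.48 Å.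

Within each member, which of the two new bonds has come further? At the transition state of the hydrogen member, C3-C6 and C9-C7 are about equally far along, and C3-C6 and C9-C7 are about equally far along at the transition state of the methyl member. Let us put the two distances of each member next to each other: C3-C6 at the transition state of the hydrogen member, 2.38 Å, is shorter than C9-C7, 2.44 Å, and C3-C6 at the transition state of the methyl member, 2.39 Å, is shorter than C9-C7, 2.48 Å.

Where on the path do these saddle points lie? Here the transition state is early in both members.

Then we follow each member down to its closed ring. The calculation finds that the reaction energy in electronic energy between the separate, relaxed molecules of the two sides at ωB97M-V/def2-TZVP//B3LYP-D3(BJ)/def2-SVP in the gas phase for the methyl member, -76.8 kcal/mol, is lower than that for the hydrogen member, -73.9 kcal/mol.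

Finally we return to the barrier, where in a second calculation the barrier in electronic energy above the separated molecules at B3LYP-D3(BJ)/def2-SVP in the gas phase for the hydrogen member, 8.7 kcal/mol, is higher than that for the methyl member, 5.8 kcal/mol.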